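The forecaster had before it only the two drawn structures, the bonds that change, and the question asked; no energy, no distance and no bond order of the path was available to it. The reactant `ON=[C:4]=[CH:7][OH:2]` is a cumulated chain in which C4 is doubly bonded both to C7 and to the nitrogen that bears a hydroxyl group. C7 carries H7 and the hydroxyl oxygen O2. In the product `[H]/[O+:2]=[C-:7]/[CH:4]=N/O` the former H7 stands on C4, and C7 keeps only O2 and C4 as neighbours, drawn with a formal negative charge on C7 and a formal positive charge on O2. The bond C7-H7 breaks and the bond C4-H7 forms. C4, C7 and H7 are the three reacting atoms, so the transition state is a ring of three atoms.

The forecaster reasoned that the shift would turn a closed-shell cumulated system into a species with a carbene-like C7. It thought that the oxygen lone pair and the conjugation with the carbon-nitrogen double bond would give back only part of the lost pi bond. The forecaster argued that the return of the hydrogen to such a centre should be very easy, so that the forward barrier should stand well above the product (a mistaken inference, since an easy return would put the saddle point only a little above the product). From this the forecaster concluded that the transition state would be late, with H7 already close to C4. The height of the barrier was expected to be like the cost of pulling a hydrogen off a vinylic carbon within a three-centre bridge. For the geometry the forecaster pictured a bridged hydrogen displaced toward C4, so that the forming bond should be shorter than the breaking one.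

The calculation locates a saddle point with a single imaginary frequency of 1174i cm-1, and the path runs in one stage. At the reactant end the hydrogen is held with a C7-H7 distance of 1.10 Å at the reactant end of the path. At the saddle point the calculation gives 1.31 Å for C4-H7 and 1.39 Å for C7-H7 at the transition state. How far the bonds have changed is a matter of bond orders; charges are IAO charges and bond orders are Wiberg bond orders in the IAO basis, at B3LYP-D3(BJ)/def2-SVP. The bridging hydrogen shows a C4-H7 bond order of 0.45 at the transition state and a C7-H7 bond order of 0.41. On this count the two forming and breaking bonds have made 53% of their change in bond order on average. The carbon skeleton of the ring shows a C7-C4 bond order of 1.52, and the bond to oxygen shows a C7-O2 bond order of 1.18.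

The energies come next, under one convention: unless something else is named, an energy here is an electronic energy at ωB97M-V/def2-TZVP on geometries from B3LYP-D3(BJ)/def2-SVP in the gas phase, and a barrier is counted from the minimum at the reactant end of the path. For the hydrogen shift the calculation gives a barrier of 52.4 kcal/mol in electronic energy above the minimum at the reactant end of the path at ωB97M-V/def2-TZVP//B3LYP-D3(BJ)/def2-SVP in the gas phase. The carbene-like product lies at a reaction energy of 18.2 kcal/mol in electronic energy between the minima at the two ends of the path at ωB97M-V/def2-TZVP//B3LYP-D3(BJ)/def2-SVP in the gas phase.

The verdicts can now be taken item by item. On the height of the barrier, the blind forecast of 60.0 kcal/mol for the barrier in electronic energy above the minimum at the reactant end of the path at ωB97M-V/def2-TZVP//B3LYP-D3(BJ)/def2-SVP in the gas phase came out 7.6 kcal/mol too high. On the place of the saddle point along the path, the blind forecast that the transition state would be late does not hold: the saddle point is central. For the forming bond, the blind forecast of 1.25 Å for C4-H7 at the transition state came out 0.06 Å too short, which counts as a hit. For the breaking bond, the forecast of 1.45 Å for C7-H7 came out 0.06 Å too long, which counts as a hit.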